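The bonds to be made and broken stand in `[BH3-:8][NH3+:9].C1CC[C:7](=[O:1])C1>>[BH2:8][NH2:9].C1CC[CH:7]([OH:1])C1`: H9-O1 and H8-C7 form, H9-N9 and B8-H8 break. The step drawn here, read from left to right, is a transfer of two hydrogens from an amine borane to a carbonyl group. The amine borane `[BH3-:8][NH3+:9]` joins B8 to N9 by a single bond; B8 bears H8 and two further hydrogens with a formal negative charge, and N9 bears H9 and two further hydrogens with a formal positive charge. The carbonyl compound `[O:1]=[C:7]1CCCC1` is cyclopentanone, a five-membered carbocycle in which C7 is the ring carbon double-bonded to O1, flanked by two methylene carbons. In `[BH2:8][NH2:9]`, B8 and N9 each bear two hydrogens and are drawn neutral. C7-O1 drops to a single bond in the cyclopentanol `[OH:1][CH:7]1CCCC1`, where C7 bears the former H8 and O1 is a hydroxyl oxygen bearing the former H9. A barrier is counted from the separated molecules; the geometries are those optimised in the gas phase, and a solvent model enters by single-point energies on them; every barrier here is an electronic energy at B3LYP-D3(BJ)/def2-SVP. This step's barrier stands at 2.7 kcal/mol in the gas phase and at 13.4 kcal/mol in a conductor-like polarizable continuum model of acetonitrile: the change of medium shifts the barrier by +10.7 kcal/mol. Looking at all 62 counted steps of this class, the shifts centre on a median of +9.6 kcal/mol, with eight of ten inside +8.3 kcal/mol to +10.7 kcal/mol; this step is one of the counted; it lies at the upper edge of that span. With a further step of the class in view, the class's rule gives that step's barrier in the conductor-like model of acetonitrile as the one in the gas phase plus 9.6 kcal/mol, in most cases within 1.3 kcal/mol, the span's greatest distance from the median; no error of a continuum model is in that margin, only the spread of the shift. For the step at hand, 2.7 kcal/mol plus 9.6 kcal/mol gives 12.3 kcal/mol, and the calculation in the conductor-like model of acetonitrile has 13.4 kcal/mol, a distance of 1.1 kcal/mol, inside the margin; had nothing been added, 10.7 kcal/mol would lie between the two.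

How often such an estimate holds was counted on some computed cases of the class; for further cases it may hold less often.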